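A: On the alkene of the substrate, `c1c(/[CH:7]=[CH:6]/C(=O)n2ccc3c2ccc(c3)Cl)ccc(OC)c1`, C7 carries a para-methoxyphenyl group and C6 carries a carbonyl group bonded to the nitrogen of a chloro-substituted indole.

B: And the other partner?

A: That is the cyclopentadiene, `[CH:5]1=[CH:8]C[CH:9]=[CH:4]1`, with C8 and C9 at the ends of its diene and a methylene between them in the ring. The whole reaction reads `[CH:6](=[CH:7]\c1ccc(OC)cc1)/C(n1c2ccc(Cl)cc2cc1)=O.C1[CH:9]=[CH:4][CH:5]=[CH:8]1>>c1c2n(C([C@H:6]3[C@H:9]4C[C@H:8]([CH:5]=[CH:4]4)[C@@H:7]3c3ccc(cc3)OC)=O)ccc2cc(c1)Cl`.

B: Which bonds change?

A: C7-C8 and C6-C9 form as new bonds. C7-C6, C8-C5 and C4-C9 drop to single bonds, and C5-C4 becomes a double bond.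

A: Read left to right, the step is a Diels-Alder reaction.

B: What should the structures say about the barrier?

A: The forecaster was given the structures, the changing bonds, the method and what was asked, but no number. The forecaster reasoned that the carbonyl group should make the alkene the electron-poor partner. It thought the indole nitrogen would keep its lone pair in the ring and would leave that carbonyl more strongly activating than an ordinary amide. The chlorine should add a small further pull.

B: And the methoxyphenyl group?

A: The forecaster argued that its conjugation would be partly given up at the transition state and that this would raise the barrier. The forecaster expected dispersion attraction in the gas phase to offset part of that penalty. The forecaster guessed a barrier from these opposing effects.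

B: Which new bond should be the shorter one at the saddle point?

A: The forecaster reasoned that C7 should carry the largest coefficient of the acceptor orbital. It concluded that C7-C8 should be the shorter forming bond and that C6-C9 should be the longer one. It argued that the methoxyphenyl group would help positive character at C7 and that C6 could take on enolate-like character toward the carbonyl.

B: What does the optimised structure have?

B: How high is the barrier?

A: The neural network potential OrbMol v2 provided both geometries and energies. The potential imitates ωB97M-V/def2-TZVPD. A small network trained on related steps at the potential's target DFT level corrected both geometries and energies.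

A: C7-C8 in the transition state, 2.12 Å, is shorter than C6-C9, 2.29 Å. As to the bond at C7, the blind forecast of 2.10 Å for C7-C8 at the saddle point turned out 0.02 Å too short. The guess of 2.38 Å for C6-C9 turned out 0.09 Å too long.

B: And the bond orders there?

A: Wiberg bond orders and charges stem from GFN2-xTB. The two new bonds have a bond order of 0.36 for C7-C8 at the transition state and a bond order of 0.27 for C6-C9. The alkene bond has a bond order of 1.41 for C7-C6. In the diene the calculation finds a bond order of 1.43 for C8-C5, a bond order of 1.40 for C5-C4 and a bond order of 1.48 for C4-C9.

B: Which partner gives electrons?

A: The cyclopentadiene has given up electron density at the saddle point, and the substrate has taken up electron density at the saddle point.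

A: Energies are gas-phase electronic energy, measured from the separated molecules.

A: The climb comes out as a 12.6 kcal/mol barrier. The blind forecast of 12.0 kcal/mol for the barrier came out 0.6 kcal/mol too low. The barrier is that of one initial conformer.

B: And where does the step end?

A: For the product, the computation gives an energy change of -26.7 kcal/mol, between the separated, relaxed molecules of both sides. The carbonyl group on the alkene lies away from the diene (exo), and the other approach is not told here.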